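Look at what sits on the reacting atoms of the two partners, `C/[CH:8]=[CH:3]/[CH:2]=[CH:5]/Cl` and `Clc1ccccc1[CH:1]=[O:7]`. In the diene, C5 carries the chlorine, C8 carries the methyl group, and C3 and C2 lie between them. In the aldehyde, C1 carries the ortho-chlorophenyl ring and is double-bonded to O7. What can these two partners do? The diene ends can join the carbonyl group in two ways round, and each way comes in an exo and an endo form.

Take path 2, the exo form of the first way round: `C/[CH:8]=[CH:3]/[CH:2]=[CH:5]/Cl.Clc1ccccc1[CH:1]=[O:7]>>C[C@H:8]1[CH:3]=[CH:2][C@@H:5](Cl)[O:7][C@@H:1]1c1ccccc1Cl`. Here C8-C1 forms and C5-O7 forms, and the reacting atoms make a ring of six atoms at the transition state. C3-C2 rises to a double bond, while C8-C3, C2-C5 and C1-O7 drop to single bonds. Path 1 makes the same new bonds in the endo form and ends at `C[C@@H:8]1[CH:3]=[CH:2][C@H:5](Cl)[O:7][C@@H:1]1c1ccccc1Cl`. Paths 4 and 3 join the partners the other way round: C5-C1 forms and C8-O7 forms. The exo path 4 ends at `C[C@H:8]1[CH:3]=[CH:2][C@@H:5](Cl)[C@H:1](c2ccccc2Cl)[O:7]1`, and the endo path 3 ends at `C[C@@H:8]1[CH:3]=[CH:2][C@H:5](Cl)[C@H:1](c2ccccc2Cl)[O:7]1`. You can read the difference off the drawings. On paths 1 and 2, O7 ends up on the chlorine-bearing carbon. On paths 3 and 4, O7 ends up on the methyl-bearing carbon.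

What should the structures alone tell you? The forecaster reasoned that C1 would be the electrophilic end of the carbonyl group. It reasoned that the diene end bonding to C1 should be the one with the larger frontier coefficient. The forecaster thought that the chlorine on C5 would push density to C8 more effectively than the methyl group would push it toward C5. The forecaster judged that paths 1 and 2 should lie below paths 3 and 4. The forecaster expected that the endo path would lie below the exo path in each pair. It reasoned that the choice of way round would weigh more than the choice of endo or exo, which would keep path 2 below path 3.

From here on, unless something else is named, barriers are counted from the separated molecules and given in electronic energy, in the gas phase, at ωB97M-V/def2-TZVP//B3LYP-D3(BJ)/def2-SVP. The blind forecast that the barriers would rise in the order path 1, path 2, path 3 and path 4 does not hold: in rising order of the barrier in electronic energy above the separated molecules at ωB97M-V/def2-TZVP//B3LYP-D3(BJ)/def2-SVP in the gas phase: path 3, 22.4 kcal/mol; path 1, 23.8 kcal/mol, and path 4, 24.1 kcal/mol, about the same; path 2, 25.8 kcal/mol.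

Take the two endo paths first. Path 3 is favoured over path 1, of the paths computed, and the barrier in electronic energy above the separated molecules at ωB97M-V/def2-TZVP//B3LYP-D3(BJ)/def2-SVP in the gas phase of path 3 lies 1.4 kcal/mol below that of path 1. Now bring in the exo partners. Within the pair that makes C5-C1 and C8-O7, the barrier in electronic energy above the separated molecules at ωB97M-V/def2-TZVP//B3LYP-D3(BJ)/def2-SVP in the gas phase of path 4 lies 1.7 kcal/mol above that of path 3. Comparing the two ways round and exo with endo at once, the barrier in electronic energy above the separated molecules at ωB97M-V/def2-TZVP//B3LYP-D3(BJ)/def2-SVP in the gas phase of path 2 lies 3.4 kcal/mol above that of path 3.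

What do you find at the transition states? To read them you need one convention: charges are IAO charges and bond orders are Wiberg bond orders in the IAO basis, at B3LYP-D3(BJ)/def2-SVP. The transition state is central in all four paths. For the pair making C8-C1 and C5-O7, the two forming bonds have made 44% of their change in bond order on average at the transition state of path 1, and the two forming bonds have made 43% of their change in bond order on average at the transition state of path 2. For the pair making C5-C1 and C8-O7, the two forming bonds have made 45% of their change in bond order on average at the transition state of path 3, and the two forming bonds have made 44% of their change in bond order on average at the transition state of path 4. And how evenly do the two forming bonds share the change? In rising order of the synchronicity at the transition state: path 1, 0.91, and path 2, 0.92, about the same; path 3, 0.98, and path 4, 0.98, about the same. Look at paths 3 and 4 on their own: at the transition state of path 3, C8-O7 and C5-C1 are about equally far along, and at the transition state of path 4, C8-O7 and C5-C1 are about equally far along.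

Next come the charges, where you can set the two ways round side by side. At the diene carbon bonding to C1, path 1 has C8 with a charge of -0.12 e at the transition state of path 1 and path 3 has C5 with a charge of -0.17 e at the transition state of path 3. Path 2 has C8 with a charge of -0.12 e at the transition state of path 2 and path 4 has C5 with a charge of -0.17 e at the transition state of path 4. At the diene carbon bonding to O7, path 1 has C5 with a charge of 0.00 e at the transition state of path 1 and path 3 has C8 with a charge of 0.05 e at the transition state of path 3. Path 2 has C5 with a charge of 0.01 e at the transition state of path 2 and path 4 has C8 with a charge of 0.05 e at the transition state of path 4. On the carbonyl side, path 1 has C1 with a charge of 0.13 e at the transition state of path 1 and O7 with a charge of -0.44 e. Path 3 has C1 with a charge of 0.14 e at the transition state of path 3 and O7 with a charge of -0.44 e.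

Now the reaction energies: in rising order of the reaction energy in electronic energy between the separate, relaxed molecules of the two sides at ωB97M-V/def2-TZVP//B3LYP-D3(BJ)/def2-SVP in the gas phase: path 2, -29.3 kcal/mol; path 3, -27.8 kcal/mol; path 4, -25.8 kcal/mol; path 1, -24.3 kcal/mol. Does the reaction energy go along with the barrier here? Among the four paths, in three of the five pairs that differ in both, the lower barrier in electronic energy above the separated molecules at ωB97M-V/def2-TZVP//B3LYP-D3(BJ)/def2-SVP in the gas phase goes with the higher reaction energy between the separate, relaxed molecules of the two sides, in the other two with the lower: the two do not go one way together.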